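A forecaster working blind could see the two structures, the bonds that change, the level and the medium, and could see no number of the calculation. The reaction as drawn is `CC(C)/[CH:8]=[S+:9]/[O-:7].C[C:6](C=O)=[CH2:4]>>CC(C)[C@H:8]1[S:9][O:7][CH2:4][C@@:6]1(C)C=O`. As drawn, from left to right, this step is a 1,3-dipolar cycloaddition of a sulfine (a thiocarbonyl oxide) to an alkene. Partner A is `CC(C)/[CH:8]=[S+:9]/[O-:7]`, which bears O7, C8 and S9, and partner B is `[CH2:4]=[C:6](C)C=O`, which bears C4 and C6. In partner A, C8 carries the isopropyl group and one hydrogen and is double-bonded to S9, which bears a formal positive charge. O7 sits on S9 and bears a formal negative charge. In partner B, C6 carries a methyl group and the aldehyde group, and C4 is the methylene end of the carbon-carbon double bond. Two new bonds form, C8-C6 and O7-C4, and they close a five-membered ring in which S9 and O7 are neighbours. C8-S9 drops to a single bond, and C6-C4 drops to a single bond. In the product, C6 carries four carbon substituents. The transition state in question is endo, with the aldehyde carbonyl group s-trans to the C6-C4 double bond and the reacting atoms in a ring of five atoms.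

The forecaster reasoned that the aldehyde group would drain density from C4 and make it the electrophilic end of the alkene. It argued that the negative charge would make O7 the nucleophilic end of the dipole. O7 was therefore expected to reach for C4. C8 was expected to close onto C6 as the electrophilic end. The forecaster judged that bond formation at C6 would be retarded because C6 becomes a quaternary centre. It expected O7-C4 to be the shorter forming bond at the transition state and C8-C6 to stay appreciably longer. The forecaster reasoned that a reactive dipole and an activated alkene would ease the climb. It expected the quaternary centre and the endo placement of the aldehyde group to add cost. The forecaster concluded that a ring not yet closed would make the transition state central.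

The optimised saddle point has a single imaginary frequency of 437i cm-1, and the path has a single stage. Its new carbon-carbon contact has C8-C6 measuring 2.44 Å at the transition state. The forecast of 2.50 Å for C8-C6 is 0.06 Å longer than the calculated value and counts as a hit. The contact between oxygen and carbon has O7-C4 measuring 1.88 Å. The forecast of 2.05 Å for O7-C4 is 0.17 Å longer than the calculated value. The closed ring has C8-C6 measuring 1.57 Å at the product end of the path and O7-C4 measuring 1.42 Å. In the motion across the saddle point, C8-C6 makes up 28% of the stretching of the two forming bonds in the imaginary mode, and O7-C4 makes up 72% of the stretching of the two forming bonds in the imaginary mode.

How far have the bonds come at this point? Here bond orders are Wiberg bond orders in the IAO basis and charges are IAO charges, at B3LYP-D3(BJ)/def2-SVP. The bond order of C8-C6 at the transition state, 0.26, is smaller than that of O7-C4, 0.49. C8-C6 has covered 27% of the way to its product bond order at the transition state, and O7-C4 has covered 50% of the way to its product bond order. The two forming bonds have made 38% of their change in bond order on average. The three bonds already present in the partners show a C8-S9 bond order of 1.36, a C6-C4 bond order of 1.36 and an S9-O7 bond order of 1.07. The optimised structure carries a synchronicity of 0.71 at the transition state. The blind forecast that the transition state would be central does not hold: this is an early transition state.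

Which way does charge move between the partners? Partner A has given up 0.05 e of charge at the transition state, and partner B has taken up 0.05 e of charge at the transition state. The atoms of the new carbon-oxygen bond give a closer view. The path links O7 with a charge of -0.79 e at the reactant end of the path to O7 with a charge of -0.64 e at the transition state. It also links C4 with a charge of -0.23 e at the reactant end of the path to C4 with a charge of -0.14 e at the transition state.

Energies come next: barriers are counted from the separated molecules; unless something else is named they are given in electronic energy, in the gas phase, at M06-2X/def2-TZVP//B3LYP-D3(BJ)/def2-SVP. Bringing the two molecules into their transition-state shapes has a price for each, and the electronic distortion energy of partner A at B3LYP-D3(BJ)/def2-SVP in the gas phase, 13.5 kcal/mol, is larger than that of partner B, 9.8 kcal/mol. Set against that stands an electronic interaction energy of -18.6 kcal/mol between the two distorted partners at the transition state at B3LYP-D3(BJ)/def2-SVP in the gas phase. The step as a whole comes with a reaction energy of -30.2 kcal/mol in electronic energy between the separate, relaxed molecules of the two sides at M06-2X/def2-TZVP//B3LYP-D3(BJ)/def2-SVP in the gas phase. For the climb itself, the calculation first offers a 4.6 kcal/mol barrier in electronic energy above the separated molecules at B3LYP-D3(BJ)/def2-SVP in the gas phase. Second in line stands a 16.0 kcal/mol barrier in electronic energy above the separated molecules at M06-2X/def2-TZVP//B3LYP-D3(BJ)/def2-SVP in the gas phase. The blind forecast of 18.5 kcal/mol for the barrier in electronic energy above the separated molecules at M06-2X/def2-TZVP//B3LYP-D3(BJ)/def2-SVP in the gas phase lies 2.5 kcal/mol over the calculated value.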